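In the reaction `Cl[C:3]#[N+:5][N-:6]c1ccccc1.Fc1ccccc1[C:4]#[CH:8]>>Fc1ccccc1-[c:4]1[n:6](-c2ccccc2)[n:5][c:3](Cl)[cH:8]1`, chlorine sits on C3, a phenyl group on N6, an ortho-fluorophenyl ring on C4 and a hydrogen on C8. N5 stands between C3 and N6 and bears no group; the formal positive charge sits on N5 and the formal negative charge on N6. As drawn, from left to right, this step is a 1,3-dipolar cycloaddition of a nitrile imine to an alkyne. The new bonds C3-C8 and N6-C4 close a five-membered ring of C3, N5, N6, C4 and C8. In the product, the fluorophenyl ring on C4 stands next to N6, which keeps its phenyl group, while C3 keeps its chlorine and C8 its hydrogen.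

The forecaster pictured nitrile imines as among the more reactive dipoles. The forecaster thought that the ortho fluorine next to the phenyl on N6 would raise the barrier. The forecaster reasoned that the reactivity of the dipole would outweigh that cost. For the reaction energy, the forecaster reasoned that two pi bonds would be traded for two sigma bonds. It expected the formally zwitterionic dipole to be consumed and a pyrazole ring to be created in conjugation with two aryl rings.

Unless something else is named, an energy here is an electronic energy at ωB97M-V/def2-TZVP on geometries from B3LYP-D3(BJ)/def2-SVP in the gas phase, and a barrier is counted from the separated molecules. The calculation finds a 2.0 kcal/mol barrier in electronic energy above the separated molecules at ωB97M-V/def2-TZVP//B3LYP-D3(BJ)/def2-SVP in the gas phase. The blind forecast of 12.0 kcal/mol for the barrier in electronic energy above the separated molecules at ωB97M-V/def2-TZVP//B3LYP-D3(BJ)/def2-SVP in the gas phase was 10.0 kcal/mol too high.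

Zero-point energy is the vibrational energy that a molecule retains even at absolute zero. With it, the step has a 2.3 kcal/mol barrier in electronic energy with zero-point energy above the separated molecules at ωB97M-V/def2-TZVP//B3LYP-D3(BJ)/def2-SVP in the gas phase. Enthalpy gives a 2.3 kcal/mol barrier in enthalpy above the separated molecules at ωB97M-V/def2-TZVP//B3LYP-D3(BJ)/def2-SVP in the gas phase. The harmonic free energy brings a 14.8 kcal/mol barrier in free energy (harmonic, 1 atm) above the separated molecules at ωB97M-V/def2-TZVP//B3LYP-D3(BJ)/def2-SVP in the gas phase. Treatment of the low modes leads to a 16.4 kcal/mol barrier in free energy (low modes after Grimme, 1 atm) above the separated molecules at ωB97M-V/def2-TZVP//B3LYP-D3(BJ)/def2-SVP in the gas phase. A change of standard state yields a 12.9 kcal/mol barrier in free energy (harmonic, 1 M) above the separated molecules at ωB97M-V/def2-TZVP//B3LYP-D3(BJ)/def2-SVP in the gas phase. For the Grimme treatment, that standard state yields a 14.5 kcal/mol barrier in free energy (low modes after Grimme, 1 M) above the separated molecules at ωB97M-V/def2-TZVP//B3LYP-D3(BJ)/def2-SVP in the gas phase.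

The count can also start at the complex of the two partners. The step then has a 9.0 kcal/mol barrier in electronic energy above the complex of the two partners at ωB97M-V/def2-TZVP//B3LYP-D3(BJ)/def2-SVP in the gas phase. In free energy, the complex as zero gives a 10.3 kcal/mol barrier in free energy (harmonic, 1 M) above the complex of the two partners at ωB97M-V/def2-TZVP//B3LYP-D3(BJ)/def2-SVP in the gas phase.

The step ends with a reaction energy of -109.6 kcal/mol in electronic energy between the minima at the two ends of the path at ωB97M-V/def2-TZVP//B3LYP-D3(BJ)/def2-SVP in the gas phase. The calculation also has a reaction energy of -103.2 kcal/mol in electronic energy between the minima at the two ends of the path at B3LYP-D3(BJ)/def2-SVP in the gas phase. The separated species have a reaction energy of -116.6 kcal/mol in electronic energy between the separate, relaxed molecules of the two sides at ωB97M-V/def2-TZVP//B3LYP-D3(BJ)/def2-SVP in the gas phase. The blind forecast of -78.0 kcal/mol for the reaction energy in electronic energy between the separate, relaxed molecules of the two sides at ωB97M-V/def2-TZVP//B3LYP-D3(BJ)/def2-SVP in the gas phase was 38.6 kcal/mol too high.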